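Question: methane `C` adds to `[H]/N=C(\N)C#CC` to give `CC(C)=C=C(N)N`; how high is the barrier, and what does the transition state look like?

The forecaster thought at once that methane would be a poor partner for such a step. It reasoned that the bond to be cleaved should be strong and unpolarised, and that the methyl carbon would have no lone pair and no pi system to help it bind. The forecaster held that the nitrogen-bearing group should make the attacked alkyne carbon somewhat electrophilic, and that the imine nitrogen should accept a hydrogen well. The forecaster judged that neither effect could make up for cleaving a bond of methane unaided, so a very high barrier was expected. The new carbon-carbon bond was expected to be long and only partly made at the transition state. The hydrogen was expected to sit roughly in the middle between its two partners. The forecaster reasoned that bond making and bond breaking should be roughly balanced and that the reaction should release only a moderate amount of energy, so it expected a central transition state.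

Now the structures themselves, with labels: `[H]/[N:4]=[C:3](\N)[C:2]#[C:6]C.[CH4:9]>>C[C:6](=[C:2]=[C:3](N)[NH2:4])[CH3:9]`. Between reactants and product C9-C6 forms, N4-H9 forms and C9-H9 breaks. In the drawn structures C3-N4 drops to a single bond, C3-C2 rises to a double bond, and the triple bond C6-C2 is drawn double in the product. The reacting atoms H9, C9, C6, C2, C3 and N4 form a ring of six at the transition state, and the product side is one molecule.

The geometry comes next. The calculation gives lengths of 2.36 Å for C9-C6 and 1.16 Å for N4-H9 and 1.60 Å for C9-H9 at the transition state. For what these distances amount to in bonding, a convention is needed: by bond order is meant the Wiberg bond order in the IAO basis, by charge the IAO charge, at B3LYP-D3(BJ)/def2-SVP on the data set's geometries. The calculation then gives a bond order of 0.33 for C9-C6 at the transition state, a bond order of 0.59 for N4-H9 and a bond order of 0.30 for C9-H9. On how far each has come: C9-C6 stands at 33% of its change in bond order, and N4-H9 stands at 65% of its change in bond order. For the breaking bond, C9-H9 stands at 69% of its change in bond order. Set side by side, N4-H9 is further along than C9-C6 at the transition state, and at the transition state, C9-H9 and N4-H9 are about equally far along. Over all three, on average the three forming and breaking bonds stand at 56% of their change in bond order at the transition state, and the calculation gives a synchronicity of 0.80 at the transition state. The three bonds of the conjugated chain show a bond order of 1.45 for C3-N4 at the transition state, a bond order of 1.13 for C3-C2 and a bond order of 2.36 for C6-C2. The charges in the ring are -0.67 e on C9, 0.24 e on H9 and -0.43 e on N4.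

Now the energies, with their convention stated once: what follows is electronic energy at B3LYP-D3/TZVP in the gas phase wherever nothing else is named, with each barrier counted from the separate reactants, each as the data set optimised it on its own. The energies are the RGD1 data set's own, at B3LYP-D3/TZVP; the set assigned the saddle point to this reaction with a trained classifier and reports no path followed from it at a DFT level; bond orders and charges are ours, at B3LYP-D3(BJ)/def2-SVP on the data set's geometries. For the addition the calculation gives a 59.7 kcal/mol barrier in electronic energy at B3LYP-D3/TZVP in the gas phase (above the separate reactants, each as the data set optimised it on its own). Between the two sides it gives a reaction energy of -7.5 kcal/mol in electronic energy at B3LYP-D3/TZVP in the gas phase (between the molecules of the two sides, each as the data set optimised it on its own). For the back reaction it gives a reverse barrier of 67.2 kcal/mol in electronic energy at B3LYP-D3/TZVP in the gas phase (above the product as the data set optimised it on its own).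

The verdicts follow, guess by guess. On the barrier: the blind forecast of 55.0 kcal/mol for the barrier in electronic energy at B3LYP-D3/TZVP in the gas phase (above the separate reactants, each as the data set optimised it on its own) came out 4.7 kcal/mol too low. On the carbon-carbon distance: the blind forecast of 2.15 Å for C9-C6 at the transition state came out 0.21 Å too short. On the distance from nitrogen to hydrogen: the forecast of 1.35 Å for N4-H9 came out 0.19 Å too long. On the position of the transition state: the blind forecast that the transition state would be central holds: this is a central transition state.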